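The formyl member is drawn as `C[C:7]1=[C:6](C=O)[CH2:4][S:9](=O)(=O)[CH2:8]1>>C[C:7]([C:6](C=O)=[CH2:4])=[CH2:8].O=[S:9]=O`, and the fluoro member as `C[C:7]1=[C:6](F)[CH2:4][S:9](=O)(=O)[CH2:8]1>>C[C:7]([C:6](F)=[CH2:4])=[CH2:8].O=[S:9]=O`.

As drawn, from left to right, either reaction is a cheletropic loss of sulfur dioxide from a 3-sulfolene to a diene.

In both reactions the reactant is a five-membered ring of C4, C6, C7, C8 and S9. Its one carbon-carbon double bond joins C6 and C7. C4 and C8 are methylene carbons, each bonded to the sulfur S9, which carries two doubly bonded oxygen atoms. C7 bears a methyl group in both molecules. Two bonds break, C4-S9 and C8-S9, and no bond forms between atoms that were apart. Within the four-carbon chain, C4-C6 rises to a double bond, C7-C8 rises to a double bond, and C6-C7 drops to a single bond. One group differs: the formyl member has a formyl group on C6, attached through its carbon, and the fluoro member has a fluorine atom on C6. C6 has no bond to S9; it stands next to C4, whose bond to S9 breaks. The products are sulfur dioxide, the same in both, and an open-chain diene with a methyl group on C7, which carries the formyl group on C6 in the formyl member and fluorine on C6 in the fluoro member.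

All barriers here are electronic energies in the gas phase; which barrier is the lower is said only for gaps over 1.0 kcal/mol; both members' barriers are counted from the reactant at its lowest located minimum; both levels use one set of geometries, optimised at B3LYP-D3(BJ)/def2-SVP.

At B3LYP-D3(BJ)/def2-SVP the calculation gives 21.5 kcal/mol for the formyl member and 20.0 kcal/mol for the fluoro member; the fluoro member's is the lower by 1.5 kcal/mol.

The formyl member's barrier stands at 27.6 kcal/mol and the fluoro member's at 25.7 kcal/mol at B3LYP-D3(BJ)/def2-TZVP: the fluoro member has the lower barrier, by 1.9 kcal/mol.

Between B3LYP-D3(BJ)/def2-SVP and B3LYP-D3(BJ)/def2-TZVP the two barriers move by +6.1 kcal/mol (the formyl member) and +5.7 kcal/mol (the fluoro member); the gap, the fluoro member's barrier less the formyl member's, goes from -1.5 kcal/mol to -1.9 kcal/mol: a move of 0.4 kcal/mol.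

Across 397 counted pairs of 293 reactions in this class, the median size of a barrier's move is 5.1 kcal/mol, that of a gap's move 0.5 kcal/mol; 1.2 kcal/mol or less is the move of eight gaps in ten; counted over the 225 pairs whose gap is called at B3LYP-D3(BJ)/def2-SVP: the same order at B3LYP-D3(BJ)/def2-TZVP in 183, the other order in none, too close to call in 42; this pair is among those counted.

Turning to a further pair of the class, the gap at B3LYP-D3(BJ)/def2-TZVP is estimated as the gap at B3LYP-D3(BJ)/def2-SVP, plus or minus 1.2 kcal/mol in eight cases of ten; the barriers themselves move at least twice as far: 5.1 kcal/mol in the median against 0.5 kcal/mol; how true either level is lies outside these numbers.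

With 0.4 kcal/mol, the move of this pair's gap lies within the allowance of 1.2 kcal/mol; and the order stands: the lower barrier is the fluoro member's at B3LYP-D3(BJ)/def2-SVP and at B3LYP-D3(BJ)/def2-TZVP.

How often such an estimate holds was counted on some computed cases of the class; for further cases it may hold less often.

The barriers are better taken from ωB97M-V/def2-TZVP, which on the same geometries gives 35.7 kcal/mol for the formyl member and 33.9 kcal/mol for the fluoro member.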